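I read the drawing first: `c1ccc([N+:5](=[CH2:1])[O-:8])cc1.Fc1cc(F)cc([C:9]#[CH:7])c1>>Fc1cc(F)cc([C:9]2=[CH:7][O:8][N:5](c3ccccc3)[CH2:1]2)c1`. N5 carries a phenyl ring and a formal plus charge. O8 sits on N5 with a formal minus charge. C1 is a bare methylene end on N5. On the alkyne, C9 bears the difluorophenyl ring, with both fluorines meta to it. C7 bears one hydrogen.

The step drawn here, read from left to right, is a 1,3-dipolar cycloaddition of a nitrone to an alkyne.

C1-C9 forms. O8-C7 forms. C1-N5 drops to a single bond. C7-C9 drops from a triple to a double bond. C1, N5, O8, C7 and C9 close a five-membered ring in the product.

Now I turn to a blind forecast from these structures. The forecaster reasoned that the alkyne pi system would be weakly polarized. It expected some cost from bending at the linear triple bond. It thought the difluorophenyl ring would activate the alkyne a bit, since the meta fluorines would pull mostly by induction. For the energy of reaction, the forecaster argued that the second pi bond of a triple bond would be weak. It expected conjugation between the new ring double bond and the aryl ring to help. It thought the lost stabilisation of the dipole would offset some of this. It concluded that the product side would lie well below the reactants.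

I need a setting before any number. The setting, unless another is named: electronic energy, ωB97M-V/def2-TZVP//B3LYP-D3(BJ)/def2-SVP, the gas phase, with a barrier measured from the separated molecules.

How high is the barrier? The calculation gives a 9.8 kcal/mol barrier above the separated molecules, in electronic energy at ωB97M-V/def2-TZVP//B3LYP-D3(BJ)/def2-SVP in the gas phase.

The blind forecast of 14.0 kcal/mol for the barrier in electronic energy above the separated molecules at ωB97M-V/def2-TZVP//B3LYP-D3(BJ)/def2-SVP in the gas phase lies 4.2 kcal/mol over the calculated value.

I now change the kind of energy, one term at a time. Zero-point energy comes in first: the step has a 10.7 kcal/mol barrier above the separated molecules, in electronic energy with zero-point energy at ωB97M-V/def2-TZVP//B3LYP-D3(BJ)/def2-SVP in the gas phase. Enthalpy is next, with a 10.5 kcal/mol barrier above the separated molecules, in enthalpy at ωB97M-V/def2-TZVP//B3LYP-D3(BJ)/def2-SVP in the gas phase. Free energy then brings a 22.2 kcal/mol barrier above the separated molecules, in free energy (harmonic, 1 atm) at ωB97M-V/def2-TZVP//B3LYP-D3(BJ)/def2-SVP in the gas phase.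

Low modes are the next question. The treatment after Grimme gives each vibration an entropy between that of a harmonic oscillator and that of a free rotor, the softer vibration lying closer to the rotor, while zero-point energy and enthalpy stay harmonic. With it, the step has a 24.1 kcal/mol barrier above the separated molecules, in free energy (low modes after Grimme, 1 atm) at ωB97M-V/def2-TZVP//B3LYP-D3(BJ)/def2-SVP in the gas phase.

The standard state comes last. The harmonic treatment now shows a 20.3 kcal/mol barrier above the separated molecules, in free energy (harmonic, 1 M) at ωB97M-V/def2-TZVP//B3LYP-D3(BJ)/def2-SVP in the gas phase. The Grimme treatment shows a 22.2 kcal/mol barrier above the separated molecules, in free energy (low modes after Grimme, 1 M) at ωB97M-V/def2-TZVP//B3LYP-D3(BJ)/def2-SVP in the gas phase.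

Next I keep the geometries and change the level. The barrier in electronic energy above the separated molecules in the gas phase, always with the saddle point and the minima on both sides as optimised at B3LYP-D3(BJ)/def2-SVP, comes to 5.1 kcal/mol at B3LYP-D3(BJ)/def2-SVP, 4.7 kcal/mol at B3LYP-D3(BJ)/6-31G(d), 3.5 kcal/mol at PBE0-D3(BJ)/def2-SVP, 7.0 kcal/mol at PBE0-D3(BJ)/def2-TZVP and 9.8 kcal/mol at ωB97M-V/def2-TZVP.

I compare each with the level of the geometry. From B3LYP-D3(BJ)/def2-SVP to B3LYP-D3(BJ)/6-31G(d)//B3LYP-D3(BJ)/def2-SVP the barrier, counted from the separated molecules, moves by 0.4 kcal/mol: the two values count as about the same; both barriers are in electronic energy in the gas phase. From B3LYP-D3(BJ)/def2-SVP to PBE0-D3(BJ)/def2-SVP//B3LYP-D3(BJ)/def2-SVP the barrier, counted from the separated molecules, falls by 1.6 kcal/mol; both barriers are in electronic energy in the gas phase. From B3LYP-D3(BJ)/def2-SVP to PBE0-D3(BJ)/def2-TZVP//B3LYP-D3(BJ)/def2-SVP the barrier, counted from the separated molecules, rises by 1.9 kcal/mol; both barriers are in electronic energy in the gas phase.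

Continuum media remain. Going from the gas phase to a conductor-like polarizable continuum model of acetonitrile at B3LYP-D3(BJ)/def2-SVP, in electronic energy, raises the barrier, counted from the separated molecules, by 3.0 kcal/mol. Next, going from the gas phase to the SMD (solvation model based on density) continuum model of acetonitrile at B3LYP-D3(BJ)/def2-SVP, in electronic energy, raises the barrier, counted from the separated molecules, by 2.0 kcal/mol. I turn to the other medium. Going from the gas phase to a conductor-like polarizable continuum model of toluene at B3LYP-D3(BJ)/def2-SVP, in electronic energy, raises the barrier, counted from the separated molecules, by 1.6 kcal/mol. Then, going from the gas phase to the SMD (solvation model based on density) continuum model of toluene at B3LYP-D3(BJ)/def2-SVP, in electronic energy, raises the barrier, counted from the separated molecules, by 1.2 kcal/mol.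

Where does the step lead? The path ends on a reaction energy of -46.7 kcal/mol between the minima at the two ends of the path, in electronic energy at ωB97M-V/def2-TZVP//B3LYP-D3(BJ)/def2-SVP in the gas phase. The geometry's own level shows a reaction energy of -46.6 kcal/mol between the minima at the two ends of the path, in electronic energy at B3LYP-D3(BJ)/def2-SVP in the gas phase. The separated molecules give a reaction energy of -54.0 kcal/mol between the separate, relaxed molecules of the two sides, in electronic energy at ωB97M-V/def2-TZVP//B3LYP-D3(BJ)/def2-SVP in the gas phase.

The blind forecast of -40.0 kcal/mol for the reaction energy in electronic energy between the separate, relaxed molecules of the two sides at ωB97M-V/def2-TZVP//B3LYP-D3(BJ)/def2-SVP in the gas phase lies 14.0 kcal/mol over the calculated value.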